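We start with the groups on the reacting atoms. On the left of the board we write the 4-bromophenyl member, `Brc1ccc(/[CH:2]=[S+:9]/[O-:1])cc1.C[C:5]#[C:4]Br>>C[C:5]1=[C:4](Br)[C@H:2](c2ccc(Br)cc2)[S:9][O:1]1`, and on the right the isopropyl member, `CC(C)/[CH:2]=[S+:9]/[O-:1].C[C:5]#[C:4]Br>>CC(C)[C@@H:2]1[S:9][O:1][C:5](C)=[C:4]1Br`. In both drawings C2 carries one hydrogen and the group that varies, S9 stands next to C2, and O1 sits on S9. The partner is the same in both, `C[C:5]#[C:4]Br`, with the bromine on C4 and the methyl group on C5. We can read two new bonds from the drawing: C2-C4 forms and O1-C5 forms, so a ring of five atoms closes through C2, C4, C5, O1 and S9. C2-S9 drops to a single bond, and C4-C5, drawn triple, ends up drawn double. The one change sits directly on C2, an atom that gains a bond.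

What would one expect from the structures alone? The forecaster reasoned that the aryl ring would be conjugated with the carbon-sulfur double bond, and that this conjugation would stabilise the planar reactant. The forecaster expected that conjugation to be partly given up as C2 bent toward C4, which would add a distortion cost for the aryl member. The isopropyl group would have no such conjugation to give up. The forecaster judged that this loss would outweigh the extra size of the isopropyl group. The forecaster concluded that the isopropyl member would have the lower barrier and guessed a figure for the gap.

What follows is electronic energy at ωB97M-V/def2-TZVP on geometries from B3LYP-D3(BJ)/def2-SVP in the gas phase wherever nothing else is named, with each barrier counted from the separated molecules. The blind forecast that the isopropyl member would have the lower barrier does not hold: the barrier in electronic energy above the separated molecules at ωB97M-V/def2-TZVP//B3LYP-D3(BJ)/def2-SVP in the gas phase for the isopropyl member, 20.1 kcal/mol, is higher than that for the 4-bromophenyl member, 17.8 kcal/mol. On the size of the gap, the blind forecast of 2.0 kcal/mol for the gap by which the isopropyl member would lie below the other, both barriers taken in electronic energy above the separated molecules at ωB97M-V/def2-TZVP//B3LYP-D3(BJ)/def2-SVP in the gas phase, came out 4.3 kcal/mol too large.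

For the change on C2, the barrier in electronic energy above the separated molecules at ωB97M-V/def2-TZVP//B3LYP-D3(BJ)/def2-SVP in the gas phase of the 4-bromophenyl member lies 2.3 kcal/mol below that of the isopropyl member.

What do the two saddle points look like? The group varies on C2. The next bond to ask about is C2-C4, and then O1-C5. Bond orders are Wiberg bond orders in the IAO basis, at B3LYP-D3(BJ)/def2-SVP. Setting the two structures side by side, the two members are about the same in the C2-C4 distance, the O1-C5 distance, the mean share of their change in bond order that the two forming bonds have made and the synchronicity, all at the transition state. On the position along the path, the transition state is early in both members.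

Where does the step end? Once the ring has closed, the reaction energy in electronic energy between the separate, relaxed molecules of the two sides at ωB97M-V/def2-TZVP//B3LYP-D3(BJ)/def2-SVP in the gas phase for the 4-bromophenyl member, -58.4 kcal/mol, is higher than that for the isopropyl member, -59.8 kcal/mol.

We finish with the two barriers at the level of the geometries: the barrier in electronic energy above the separated molecules at B3LYP-D3(BJ)/def2-SVP in the gas phase for the 4-bromophenyl member, 8.3 kcal/mol, is lower than that for the isopropyl member, 9.5 kcal/mol.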